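Two bonds have to be made and one broken in `CO[Si:8]C.CC(C)[SiH3:1]>>CO[Si@H:8](C)[SiH2:1]C(C)C`: Si8-Si1 forms, Si8-H1 forms, and Si1-H1 breaks. Take none of those labels on trust; read them off the structures. In `CO[Si:8]C` the atom Si8 carries a methoxy group and a methyl group, and nothing else is drawn on it. In `CC(C)[SiH3:1]` the atom Si1 carries an isopropyl group and three hydrogens, and H1 is one of these three. Now the other side. In `CO[Si@H:8](C)[SiH2:1]C(C)C` the atom Si8 has four neighbours: the methoxy oxygen, the methyl carbon, Si1 and the former H1. Si1 keeps its isopropyl group and two hydrogens. Check the bonds that stay as well: the methoxy oxygen and the methyl carbon remain on Si8 on both sides, and the isopropyl carbon remains on Si1. The two reactants make one product, and H1 is the atom that moves from one silicon to the other.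

As drawn, from left to right, this step is an insertion of a silylene into the Si-H bond of a hydrosilane.

Distances and energies have to come from the calculation, and two conventions govern them. Here the level is B3LYP-D3(BJ)/def2-SVP in the gas phase, energies are told in electronic energy and a barrier is measured from the complex of the two partners, save where something else is named. By bond order is meant the Wiberg bond order in the IAO basis, by charge the IAO charge. Along the path the bonds change in one stage.

Ask for the length and bond order of each of the three bonds at hand, Si8-Si1, Si8-H1 and Si1-H1. 24% into the stretch of the path in which the bonds change, the electronic energy at B3LYP-D3(BJ)/def2-SVP in the gas phase stands at 3.0 kcal/mol above the complex of the two partners; Si8-Si1 is 3.01 Å long (bond order 0.15), Si8-H1 is 2.09 Å long (0.15), Si1-H1 is 1.50 Å long (0.81).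

Where does the transition state lie? The transition state comes at 74% of the stretch of the path in which the bonds change. Judged by how far the bond changes have come, the transition state is late.

Si1-H1 is the bond to break, so test it. How long is Si1-H1 at the next point, with Si8-Si1 and Si8-H1 beside it? 75% into the stretch of the path in which the bonds change, the electronic energy at B3LYP-D3(BJ)/def2-SVP in the gas phase stands at 12.9 kcal/mol above the complex of the two partners; Si8-Si1 is 2.41 Å long (bond order 0.67), Si8-H1 is 1.75 Å long (0.52), Si1-H1 is 1.71 Å long (0.40).

The point at 75% of that stretch is not the path's end: its energy stands 49.0 kcal/mol above the minimum at the product end of the path. The calculation gives a -36.1 kcal/mol reaction energy at B3LYP-D3(BJ)/def2-SVP in the gas phase, in electronic energy, between the minima at the two ends of the path.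

How high is the barrier? The computed path has a barrier of 12.9 kcal/mol at B3LYP-D3(BJ)/def2-SVP in the gas phase, in electronic energy, above the complex of the two partners. Beside it stands a barrier of 11.5 kcal/mol at ωB97M-V/def2-TZVP//B3LYP-D3(BJ)/def2-SVP in the gas phase, in electronic energy, above the complex of the two partners.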